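`C/[CH:5]=[C:4](\C)O[C:7](=O)[NH:3]C`

Methyl groups sit on C4, C5 and N3 of the enol carbamate that enters this step: `C/[CH:5]=[C:4](\C)O[C:7](=O)[NH:3]C>>C[C@@H:5]([C@:4]1(C)O[C:7]1=O)[NH:3]C`. A carbon-carbon bond forms, a carbon-nitrogen bond forms, a carbon-nitrogen bond breaks and a carbon-carbon double bond becomes a single bond: this pattern the step shares with the other members of its class, steps that start from one molecule, all from two public data sets, all recomputed alike. The sorting looks at the changing bonds and at which of them share an atom, at nothing beyond in the molecule; the members hold up to 10 non-hydrogen atoms. C4 and C5 are the two ends of the carbon-carbon double bond of the reactant. Beside its methyl group, C5 bears a hydrogen, and C4 bears the carbamate oxygen. That oxygen links C4 to the carbonyl carbon C7, and C7 carries the nitrogen N3, which bears a hydrogen as well as its methyl group. In the reactant, N3 is bonded to C7 and has no bond to the alkene carbons. C7-N3 breaks, and the nitrogen finds its new partner in C5 as N3-C5 forms. The carbonyl carbon finds its new partner in C4 as C7-C4 forms, and C4-C5 drops to a single bond. At the saddle point, the reacting atoms C4, C5, N3 and C7 form a ring of four atoms. The product `C[NH:3][C@@H:5](C)[C@:4]1(C)O[C:7]1=O` holds a new lactone ring of three atoms, made up of C4, the oxygen and C7. Outside this ring, C5 now bears a secondary amino group through N3, and both C4 and C5 are drawn as stereocentres. Both barriers are electronic energies in the gas phase, counted from the minimum at the reactant end of the path, on geometries from B3LYP-D3(BJ)/def2-SVP. At B3LYP/def2-SVP this step's barrier is 80.7 kcal/mol, at B3LYP-D3(BJ)/def2-SVP 79.0 kcal/mol: a move by -1.7 kcal/mol. The 182 steps of its class computed alike show -0.7 kcal/mol in the median for that change, eight of ten between -1.8 kcal/mol and +0.2 kcal/mol: this step lies inside that span. A median move of -0.7 kcal/mol is less than the scatter around it: the allowance counts for more than the median; for a next step computed alike expect the barrier at B3LYP-D3(BJ)/def2-SVP within 1.1 kcal/mol of its barrier at B3LYP/def2-SVP plus the class's median: eight of ten or more of the counted steps lay inside. If nothing is added, this step's barrier at B3LYP/def2-SVP is 1.7 kcal/mol off the one at B3LYP-D3(BJ)/def2-SVP; adding the median gives 80.0 kcal/mol and leaves 1.0 kcal/mol: within the allowance. This step is itself among the 182 steps counted.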